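`[CH:9]#[N+:1][NH-:5].CO[C@@H](C)[CH:3]=[O:2]`

The bonds to make are C9-O2 and N5-C3, between the two molecules of `[CH:9]#[N+:1][NH-:5].CO[C@@H](C)[CH:3]=[O:2]>>CO[C@@H](C)[C@@H:3]1[NH:5][N:1]=[CH:9][O:2]1`.

The step drawn here, read from left to right, is a 1,3-dipolar cycloaddition of a nitrile imine to a carbonyl group.

One molecule, `[CH:9]#[N+:1][NH-:5]`, is a chain of three heavy atoms. C9 stands at one end, bears one hydrogen and is joined to N1 by a triple bond. N1 is the middle atom and carries the formal positive charge. N5 stands at the other end, bears one hydrogen and carries the formal negative charge. N1-N5 is drawn as a single bond on both sides of the arrow.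

The other molecule, `CO[C@@H](C)[CH:3]=[O:2]`, is an aldehyde. Its carbonyl carbon C3 bears one hydrogen and is double-bonded to O2. Next to C3 stands a stereocentre with a methoxy group, a methyl group and a hydrogen on it. That carbon has no label, and the drawing shows no bond to it changing.

The two ends of the chain bond to the two atoms of the carbonyl group: C9 to O2, and N5 to C3. In the same step, O2-C3 drops to a single bond, and C9-N1 is drawn as a double bond on the product side.

The product, `CO[C@@H](C)[C@@H:3]1[NH:5][N:1]=[CH:9][O:2]1`, has a new five-membered ring of C3, N5, N1, C9 and O2, and neither formal charge is left in its drawing. C3 is now a second stereocentre, bearing its hydrogen and the side chain along with O2 and N5.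

Counted from the separated molecules; in this class two molecules meet at the saddle point; all at B3LYP-D3(BJ)/def2-SVP in the gas phase, the geometries and harmonic frequencies too.

Added here is the change in zero-point energy, the energy that a molecule's vibrations keep even at absolute zero.

The barrier goes from 3.7 kcal/mol in electronic energy to 5.6 kcal/mol with zero-point energy: by +1.9 kcal/mol.

In the 39 reactions counted for this class the median correction is +1.4 kcal/mol, four in five from +0.8 kcal/mol to +1.9 kcal/mol.

For a further reaction of the class: its electronic barrier plus 1.4 kcal/mol, margin 0.6 kcal/mol: enough in at least four of five counted reactions.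

This reaction's own sum, 5.1 kcal/mol, misses the computed 5.6 kcal/mol by 0.5 kcal/mol: inside the margin.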